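Take only what is drawn: `c1csc([C:3]#[N+:2][O-:4])c1.CO[CH:5]=[CH2:6]>>CO[C@@H:5]1[O:4][N:2]=[C:3](c2cccs2)[CH2:6]1`. C3 carries the thienyl group and is triple-bonded to N2. N2 bears a formal positive charge and is joined to O4, which bears a formal negative charge. On the other molecule, C5 carries the methoxy group, while C6 is a methylene end with hydrogens alone. Partner A is `[O-:4][N+:2]#[C:3]c1cccs1`, which bears N2, C3 and O4, and partner B is `[CH2:6]=[CH:5]OC`, which bears C5 and C6. The step drawn here, read from left to right, is a 1,3-dipolar cycloaddition of a nitrile oxide to an alkene.

Two bonds form, C3-C6 and O4-C5, while N2-C3 drops to a double bond and C6-C5 drops to a single bond. The product ring holds five atoms. The drawing leaves several things open. Do the two new bonds close at one pace? Which partner gives electrons? What does the bending cost, and what is the height of the climb?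

First, the terms of the count: by bond order is meant the Wiberg bond order in the IAO basis, by charge the IAO charge, at B3LYP-D3(BJ)/def2-SVP. The optimised saddle point has lengths of 2.23 Å for C3-C6 and 2.54 Å for O4-C5 at the transition state. For comparison, the product has a C3-C6 distance of 1.51 Å at the product end of the path and an O4-C5 distance of 1.44 Å. How far has each bond come in its order? C3-C6 has made 28% of its change in bond order at the transition state, and O4-C5 has made 16% of its change in bond order. The bond order of C3-C6 at the transition state, 0.28, is larger than that of O4-C5, 0.15. As for the sequence, along the path O4-C5 lags behind C3-C6. Where does this point lie between the two ends, and how many stages does the path have? The saddle point is early, and the path runs in one stage.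

Now the direction of electron flow. Partner B has given up 0.11 e of charge at the transition state, and partner A has taken up 0.11 e of charge at the transition state. Which pair of frontier orbitals stands closer? The gap from the HOMO of partner B to the LUMO of partner A at B3LYP-D3(BJ)/def2-SVP, 4.4 eV, is smaller than the gap from the HOMO of partner A to the LUMO of partner B at B3LYP-D3(BJ)/def2-SVP, 7.0 eV.

Energies come next. What follows is electronic energy at ωB97X-D/def2-TZVP on geometries from B3LYP-D3(BJ)/def2-SVP in the gas phase, with each barrier counted from the complex of the two partners, wherever nothing else is named. What does each partner pay to take up its shape at the saddle point? The electronic distortion energy of partner A at B3LYP-D3(BJ)/def2-SVP in the gas phase, 17.1 kcal/mol, is larger than that of partner B, 5.5 kcal/mol. Against that cost stands an electronic interaction energy of -14.9 kcal/mol between the two distorted partners at the transition state at B3LYP-D3(BJ)/def2-SVP in the gas phase.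

How high is the climb, and how much hangs on the functional chosen? In the calculation, on the geometries optimised at B3LYP-D3(BJ)/def2-SVP, the saddle point's and those of the minima on both sides, the barrier in electronic energy above the complex of the two partners in the gas phase comes to 13.8 kcal/mol at B3LYP-D3(BJ)/def2-SVP, 13.6 kcal/mol at B3LYP-D3(BJ)/def2-TZVP, 13.7 kcal/mol at PBE0-D3(BJ)/def2-SVP, 16.5 kcal/mol at ωB97M-V/def2-TZVP and 17.2 kcal/mol at ωB97X-D/def2-TZVP. Where does the step end? The computed path arrives at a reaction energy of -46.6 kcal/mol between the minima at the two ends of the path, in electronic energy at ωB97X-D/def2-TZVP//B3LYP-D3(BJ)/def2-SVP in the gas phase.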